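Which bonds have to be made and broken in `C=[C:6]=[CH:8]C.C[C:1](N)=[O:3]>>C=[C:6]1[C@:1](C)(N)[O:3][C@@H:8]1C`, and how far apart do two kinds of calculation put the barrier of this step?

A carbon-carbon bond forms, a carbon-oxygen bond forms, a carbon-carbon double bond becomes a single bond and a carbon-oxygen double bond becomes a single bond: this pattern the step shares with the other members of its class, steps that start from two molecules, all from a public data set, all recomputed alike.

The class takes in which changing bonds share an atom and leaves out all else in a structure; in size the members go up to 10 non-hydrogen atoms.

Let us go through it by the atom labels. Two bonds have to be made: C1-C6 and O3-C8. Nothing breaks outright; C8-C6 drops to a single bond, and C1-O3 drops to a single bond.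

The first molecule is an allene: a methylene end is double-bonded to the central carbon C6, which is double-bonded in turn to C8. C8 carries a hydrogen and a methyl group. The second molecule is acetamide, a primary amide. Its carbonyl carbon C1 carries a methyl group and an amino group, and its carbonyl oxygen O3 is bonded to C1 alone.

C1-C6 joins the carbonyl carbon to the central allene carbon, and O3-C8 joins the carbonyl oxygen to the allene carbon with the methyl group. New in the product is a four-membered ring, an oxetane, with C6 between C1 and C8 and with O3 closing the ring. C1 now bears four single bonds: to its methyl group, its amino group, O3 and C6. C8 now bears its hydrogen, its methyl group, O3 and C6. Both are stereocentres, each drawn with a defined configuration. The methylene end stands on C6 by a double bond outside the ring.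

Barriers from the separated molecules, in electronic energy, in the gas phase, on geometries optimised at B3LYP-D3(BJ)/def2-SVP.

This step's barrier is 61.9 kcal/mol at B3LYP/def2-SVP and 55.5 kcal/mol at B3LYP-D3(BJ)/def2-SVP: it moves by -6.4 kcal/mol.

The class's own record, 193 steps computed alike: a median move of -5.7 kcal/mol, eight of ten from -7.1 kcal/mol to -4.8 kcal/mol: this step lies inside that span.

Take the barrier at B3LYP/def2-SVP of a next step computed alike and add the median of its class; the barrier at B3LYP-D3(BJ)/def2-SVP should lie within 1.4 kcal/mol of that: of the steps counted, eight of ten or more bear that out.

Left as it stands, this step's 61.9 kcal/mol at B3LYP/def2-SVP lies 6.4 kcal/mol from its barrier at B3LYP-D3(BJ)/def2-SVP; the sum with the median, 56.2 kcal/mol, is 0.7 kcal/mol off, within the allowance.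

This step is itself among the 193 steps counted.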